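Two bonds have to be made in `F/[CH:3]=[CH:6]/[CH:2]=[CH2:5].C=CC(=O)[CH:1]=[CH2:4]>>C=CC(=O)[C@@H:1]1[CH2:5][CH:2]=[CH:6][C@@H:3](F)[CH2:4]1`, and three double bonds give way to single ones. C5-C1 forms between the methylene end of the diene and the alkene carbon that bears the carbonyl group, and C3-C4 forms between the fluorine-bearing end of the diene and the methylene end of the alkene. The diene is a fluorobutadiene, a chain of four carbons running C3, C6, C2, C5, in which C3 carries the fluorine and one hydrogen, C5 is a methylene end, and C6 and C2 are the inner carbons. Its partner is divinyl ketone: the carbonyl carbon is bonded to C1 and to a second, unlabelled vinyl group, and C4 is the methylene end of the reacting vinyl group. In the diene, C5-C2 drops to a single bond, C6-C3 drops to a single bond, and C2-C6 rises to a double bond. In the partner, C1-C4 drops to a single bond. The transition state treated here is exo, with the ketone's carbonyl group s-cis to the reacting C1-C4 double bond. The product holds a new ring of six carbons, in which C3 bears the fluorine and C1 the carbonyl group.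

For this reaction's class there is a card (the numbers of one class's reactions, counted together), made from 50 reactions that we computed ourselves; as drawn, each is a Diels-Alder reaction; they all pair itaconic anhydride or a monosubstituted alkene with a 1-substituted or 2-substituted open-chain diene, or a 1,1-disubstituted alkene with a 2-substituted one; of each the card counts the path that puts the dienophile's carbonyl group on its double bond exo (away from the diene's inner carbons) and places the carbon that bears it 1,3 to the diene's substituted carbon on the new ring. At ωB97M-V/def2-TZVP//B3LYP-D3(BJ)/def2-SVP in the gas phase, all energies are electronic; a barrier counts from the separated molecules. 16.7 kcal/mol is the card's median barrier, and 15.3 kcal/mol to 22.0 kcal/mol holds eight of ten of its barriers. For a member left out, the estimate by the others' median lies 2.0 kcal/mol from its calculated barrier on the mean; it comes within two kcal/mol for 72% of the members. Without this reaction in the count the card's median, its estimate, is 16.7 kcal/mol. Computed, this reaction's barrier comes to 15.3 kcal/mol. This reaction's barrier falls at the lower edge of the span of eight of ten of the card's barriers, within 0.1 kcal/mol of that end. At 1.4 kcal/mol too high, the estimate's miss is smaller than the card's mean error of 2.0 kcal/mol. The card tells the two forming bonds by their length: in each of its reactions the shorter one and the longer one; at the saddle point, the shorter forming bond (C3-C4 here) measures 2.05 Å to 2.13 Å in eight of ten of the card's reactions, 2.10 Å by the card's estimate and 2.06 Å in the calculation; the longer forming bond (C5-C1 here) measures 2.39 Å to 2.50 Å in eight of ten of the card's reactions, 2.45 Å by the card's estimate and 2.50 Å in the calculation.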